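What did the forecaster have in front of it? Only the drawn molecules, the list of bonds that change, the method and the question. It had no geometry, no energy and no orbital. I start from the same place.

I name the players before anything else: partner A is `[CH2:5]=[CH:7]/[CH:8]=[CH:1]/Cl`, which bears C1, C5, C7 and C8, and partner B is `[CH2:9]=[CH:6]C(N)=O`, which bears C6 and C9. Partner A is a chain of four carbons, C1, C8, C7 and C5, with chlorine on C1. Partner B has a vinyl group, C9 and C6, and C6 carries the amide group. Two new bonds are drawn. C5-C9 forms. C1-C6 forms. In the product, C7-C8 rises to a double bond. C5-C7 drops to a single bond, C8-C1 drops to a single bond, and C9-C6 drops to a single bond. The product is a six-membered carbocycle, with chlorine and the amide group on neighbouring carbons. The whole change reads `Cl/[CH:1]=[CH:8]/[CH:7]=[CH2:5].NC(=O)[CH:6]=[CH2:9]>>NC(=O)[C@H:6]1[C@@H:1](Cl)[CH:8]=[CH:7][CH2:5][CH2:9]1`.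

Now the forecast, step by step. The forecaster reasoned that the amide group would pull electrons only moderately from partner B. It reasoned that chlorine should help partner A only slightly. A middling electronic barrier was therefore expected. The forecaster assumed that bringing two free molecules into one would add a further entropic cost in free energy. Its guessed barrier was the electronic estimate with that cost on top.

Then the two lengths. The forecaster argued that the free end C5 would carry the larger orbital weight on partner A. It thought that C9 would carry the larger weight in the empty orbital of partner B. The forecaster concluded that C5-C9 should be the shorter contact. It pictured C1 as encumbered by its chlorine, and it reasoned that C1-C6 would therefore stay longer. To the forecaster the transition state would be early.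

That is the forecast. I turn to the calculation and begin with geometry. The reacting atoms form a ring of six at the saddle point, in the endo arrangement, and the path has a single stage. The optimised saddle point has a C5-C9 distance of 2.10 Å at the transition state. On this contact, the forecast of 2.20 Å for C5-C9 came out 0.10 Å too long, which counts as a hit. The other new contact is next, and the same structure shows a C1-C6 distance of 2.44 Å. The forecast of 2.40 Å for C1-C6 came out 0.04 Å too short, which counts as a hit. At the end of the path I find a C5-C9 distance of 1.54 Å at the product end of the path and a C1-C6 distance of 1.54 Å.

How far have the bonds come at the saddle point? I need a convention here: charges are IAO charges and bond orders are Wiberg bond orders in the IAO basis, at B3LYP-D3(BJ)/def2-SVP. With it, C5-C9 has made 43% of its change in bond order at the transition state, and C1-C6 has made 26% of its change in bond order. For the pair, the two forming bonds have made 35% of their change in bond order on average. The position of the saddle point along the path: the blind forecast that the transition state would be early holds: this is an early transition state.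

What passes between the two molecules? In the calculation, partner A has given up 0.06 e of charge at the transition state.

Now energy. I fix the convention once: barriers are counted from the separated molecules; unless something else is named they are given in free energy (harmonic, 1 atm), in the gas phase, at ωB97M-V/def2-TZVP//B3LYP-D3(BJ)/def2-SVP. I look at the parts before the whole. Bending the partners into shape costs something, and the electronic distortion energy of partner B at B3LYP-D3(BJ)/def2-SVP in the gas phase, 9.4 kcal/mol, is smaller than that of partner A, 18.8 kcal/mol. Against that cost stands an electronic interaction energy of -19.5 kcal/mol between the two distorted partners at the transition state at B3LYP-D3(BJ)/def2-SVP in the gas phase. The same geometry level yields a barrier in electronic energy above the separated molecules at B3LYP-D3(BJ)/def2-SVP in the gas phase that comes to 8.8 kcal/mol. The far side of the path comes with a reaction energy of -26.9 kcal/mol in free energy (harmonic, 1 atm) between the separate, relaxed molecules of the two sides at ωB97M-V/def2-TZVP//B3LYP-D3(BJ)/def2-SVP in the gas phase. The number that was asked for is left, and the calculation arrives at a barrier in free energy (harmonic, 1 atm) above the separated molecules at ωB97M-V/def2-TZVP//B3LYP-D3(BJ)/def2-SVP in the gas phase that comes to 32.3 kcal/mol. As to the height, the blind forecast of 28.0 kcal/mol for the barrier in free energy (harmonic, 1 atm) above the separated molecules at ωB97M-V/def2-TZVP//B3LYP-D3(BJ)/def2-SVP in the gas phase came out 4.3 kcal/mol too low.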